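Look at the drawn structure with me, `C[C@]1(O)[C@@H]2C[N:7]2[CH2:2]1`. What sits on and next to the reacting atoms? C2 is a ring methylene carbon: it carries H2 and a further hydrogen, and it is bonded directly to N7. On its other side C2 is joined to the quaternary carbon that bears the methyl group and the hydroxyl group. N7 is the bridgehead nitrogen, with three carbon neighbours and no hydrogen, shared by a three-membered ring and a four-membered ring.

What has to happen? Read the product, `C[C@]1(O)[C@@H]2C[NH+:7]2[CH-:2]1`. The C2-H2 bond breaks and the N7-H2 bond forms. The hydrogen passes from a carbon to the nitrogen right beside it, and nothing in the carbon skeleton is redrawn. The formal charges tell you the rest: N7 now has four bonds and a positive charge, and C2 keeps one hydrogen and a negative charge.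

Now the questions for the class. How high is the barrier for this shift? What does the number become when other levels are applied to the same saddle point and the same minima? A convention comes before any energy: what follows is electronic energy at B3LYP-D3(BJ)/def2-SVP in the gas phase wherever nothing else is named, with each barrier counted from the minimum at the reactant end of the path.

Here is the answer to the height: on the geometries optimised at B3LYP-D3(BJ)/def2-SVP, the saddle point's and those of the minima on both sides, the barrier in electronic energy above the minimum at the reactant end of the path in the gas phase comes to 82.6 kcal/mol at B3LYP-D3(BJ)/def2-SVP, 82.6 kcal/mol at B3LYP/def2-SVP, 84.1 kcal/mol at M06-2X/def2-TZVP and 83.7 kcal/mol at ωB97M-V/def2-TZVP.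

Where does the product end lie against the reactant end? At the geometry's own level you get a reaction energy in electronic energy between the minima at the two ends of the path at B3LYP-D3(BJ)/def2-SVP in the gas phase that comes to 51.2 kcal/mol. Leaving out the dispersion term, you find a reaction energy in electronic energy between the minima at the two ends of the path at B3LYP/def2-SVP//B3LYP-D3(BJ)/def2-SVP in the gas phase that comes to 51.6 kcal/mol. The next level yields a reaction energy in electronic energy between the minima at the two ends of the path at M06-2X/def2-TZVP//B3LYP-D3(BJ)/def2-SVP in the gas phase that comes to 51.1 kcal/mol. The final one yields a reaction energy in electronic energy between the minima at the two ends of the path at ωB97M-V/def2-TZVP//B3LYP-D3(BJ)/def2-SVP in the gas phase that comes to 50.6 kcal/mol.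

Then come the shifts of the barrier against the geometry's own level, in the same order. To begin, in electronic energy in the gas phase, the change from B3LYP-D3(BJ)/def2-SVP to B3LYP/def2-SVP//B3LYP-D3(BJ)/def2-SVP moves the barrier, counted from the minimum at the reactant end of the path, by 0.1 kcal/mol, which counts as about the same. Next, in electronic energy in the gas phase, the change from B3LYP-D3(BJ)/def2-SVP to M06-2X/def2-TZVP//B3LYP-D3(BJ)/def2-SVP raises the barrier, counted from the minimum at the reactant end of the path, by 1.5 kcal/mol. Finally, in electronic energy in the gas phase, the change from B3LYP-D3(BJ)/def2-SVP to ωB97M-V/def2-TZVP//B3LYP-D3(BJ)/def2-SVP raises the barrier, counted from the minimum at the reactant end of the path, by 1.1 kcal/mol.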